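As drawn, `C=C[N:6]=[N+:9]=[N-:5].C[C:8](C)=[CH2:4]>>C=C[N:6]1[N:9]=[N:5][C:8](C)(C)[CH2:4]1` carries a vinyl group on N6 of the azide and two methyl groups on C8 of the alkene. The step drawn here, read from left to right, is a 1,3-dipolar cycloaddition of an azide to an alkene. The azide `C=C[N:6]=[N+:9]=[N-:5]` is a chain of three nitrogens: N6 bears the vinyl group and is doubly bonded to N9, N9 carries the formal positive charge and is doubly bonded in turn to N5, and N5 carries the formal negative charge and stands at the open end of the chain. The alkene `[CH2:4]=[C:8](C)C` is isobutene. Its double bond joins C8, which holds the two methyl groups and no hydrogen, to C4, a methylene end with two hydrogens and no other substituent. The reacting ends of the azide are N6, the nitrogen with the vinyl group, and N5, the nitrogen with no substituent; the reacting ends of the alkene are C4 and C8. The pairing in the drawing is specific: N6 meets the methylene end, and N5 meets the carbon with the methyl groups. Two bonds form, N6-C4 and N5-C8. N6-N9 drops to a single bond, and C4-C8 drops to a single bond. The product `C=C[N:6]1[CH2:4][C:8](C)(C)[N:5]=[N:9]1` is new by its ring of five atoms, closed by the two new bonds and free of formal charges; in this ring N6 bears the vinyl group, C8 bears the two methyl groups, and N9 and N5 are joined by a double bond. Geometries from B3LYP-D3(BJ)/def2-SVP; on them electronic energies in the gas phase, barriers from the separated molecules. The barrier of this step: 24.4 kcal/mol at M06-2X/def2-TZVP; 22.1 kcal/mol at ωB97M-V/def2-TZVP; the move, -2.3 kcal/mol. The class's own record, 443 steps computed alike: a median move of -2.4 kcal/mol, eight of ten from -2.7 kcal/mol to -1.9 kcal/mol: this step lies inside that span. What to allow for on a next step of this class computed alike: 0.5 kcal/mol around the barrier at M06-2X/def2-TZVP with the class's median added, as in eight of ten or more of these steps. On this step itself 24.4 kcal/mol with the median added gives 22.0 kcal/mol, 0.1 kcal/mol from the 22.1 kcal/mol at ωB97M-V/def2-TZVP: within that allowance.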